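`C[N+:5]([B-:9](F)(F)[CH2:4][CH:3]=[CH2:7])=[C:8](C)C`

Bonds to track here are C7-C8 and C4-B9, in this reaction: `C[N+:5]([B-:9](F)(F)[CH2:4][CH:3]=[CH2:7])=[C:8](C)C>>C[N:5]([B:9](F)F)[C:8](C)(C)[CH2:7][CH:3]=[CH2:4]`.

As drawn, from left to right, this step is a transfer of the allyl group from boron to the imine carbon within the adduct of an allylborane with an imine, over a ring of six, giving an aminoborane.

The left side is a single molecule, neutral overall, with two formal charges: plus on N5 and minus on B9. B9 holds two fluorines, N5 and the allyl group, which is attached through its methylene carbon C4. C3 is the middle carbon of the allyl group, and C7 is its free methylene end, double-bonded to C3. N5 is double-bonded to C8, the imine carbon, which bears two methyl groups. The ring of six runs through B9, C4, C3, C7, C8 and N5.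

The right side is again a single molecule, the aminoborane, and it has no formal charges. One bond forms and one breaks. C7-C8 forms, which makes C8 a saturated carbon carrying a new allyl group. C4-B9 breaks, leaving boron with two fluorines and N5. C3-C4 rises to a double bond and C7-C3 drops to a single bond. The allyl group was held through C4 on the left and is held through C7 on the right, and C4 is now the free methylene end. N5-C8 drops to a single bond.

Energies, geometries and harmonic frequencies alike come from B3LYP-D3(BJ)/def2-SVP, gas phase; throughout this class one molecule becomes another; each reaction energy is the difference between the reactant and the product, each at its lowest located minimum: what the product side has, less what the reactant side has.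

This step's reaction energy is -13.4 kcal/mol in electronic energy and -11.2 kcal/mol with zero-point energy: a correction of +2.2 kcal/mol.

Zero-point energy is what vibrations hold even at absolute zero, and the correction is its change from the reactant side to the product side; no molecule is gained or lost here, so the correction reflects stiffer or softer vibrations, not more or fewer of them.

Over 17,607 computed steps of every class in which one molecule becomes another (up to 26 non-hydrogen atoms), the median correction is 0.0 kcal/mol, four in five from -0.9 kcal/mol to +1.9 kcal/mol; where no class is known, the rule by the count of molecules adds nothing to the electronic reaction energy; keep a margin of 1.9 kcal/mol.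

For the 192 steps counted in this class alone the correction has a median of +1.8 kcal/mol and spans +1.5 kcal/mol to +2.1 kcal/mol in four cases of five; this step's own correction lies over that range.

Knowing the class sharpens the estimate: add 1.8 kcal/mol to the electronic reaction energy of a further step to reach the one with zero-point energy, margin 0.3 kcal/mol, that range's farthest reach from its median, which covers at least four in five of the counted steps; both margins are on the correction between the two kinds of energy, neither on the level's own error.

Worked on this step, the rule by the count of molecules keeps -13.4 kcal/mol; the calculation has -11.2 kcal/mol; the two lie 2.2 kcal/mol apart, outside the count's margin of 1.9 kcal/mol.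

The class's rule on this step: -13.4 kcal/mol plus 1.8 kcal/mol gives -11.6 kcal/mol, which lies 0.4 kcal/mol from the computed -11.2 kcal/mol, outside the class's margin of 0.3 kcal/mol; on this step the class's rule is the closer of the two.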